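`C[C:8](=[O:3])[CH2:7][B:6](c1ccoc1)c1ccoc1`

The bonds to deal with are B6-O3, which has to be made, and B6-C7, which has to be broken, in this reaction: `C[C:8](=[O:3])[CH2:7][B:6](c1ccoc1)c1ccoc1>>C[C:8]([O:3][B:6](c1ccoc1)c1ccoc1)=[CH2:7]`. As drawn, from left to right, this step is a 1,3-shift of boron from carbon to oxygen in an alpha-boryl ketone.

Read as a synthetic chemist reads it, the reactant `C[C:8](=[O:3])[CH2:7][B:6](c1ccoc1)c1ccoc1` is a methyl ketone with a boron group on its methylene carbon. C8 is the carbonyl carbon. It bears the methyl group, a bond to C7 and a double bond to O3. O3 is bonded to C8 alone. C7 is the methylene carbon, and it bears two hydrogens, C8 and B6. B6 has three bonds to carbon as drawn: one to C7 and one to each of two furan rings. The two furan groups are the same. Each is a five-membered ring of four carbons and one oxygen, joined to boron at a ring carbon that has no bond to the ring oxygen. Neither molecule carries a formal charge as drawn, and the two structures are isomers, with the same atoms in both.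

Four bonds change, all among B6, C7, C8 and O3. B6-O3 forms and B6-C7 breaks. C7-C8 rises to a double bond, and C8-O3 drops to a single bond. The methyl group stays on C8, the two hydrogens stay on C7, and both furan rings stay on B6. The product `[CH2:7]=[C:8](C)[O:3][B:6](c1ccoc1)c1ccoc1` has a new terminal carbon-carbon double bond and a new boron-oxygen bond: C7 is now a methylene end with no boron on it, O3 bridges C8 and B6, and B6 bears O3 and the two furan rings.

In this class one molecule passes through the saddle point; level, geometries and harmonic frequencies: B3LYP-D3(BJ)/def2-SVP, gas phase; both barriers count from the reactant at its lowest located minimum. Zero-point energy is what a molecule's vibrations keep at absolute zero; a barrier takes in its change from starting point to saddle point. In electronic energy 16.9 kcal/mol, with zero-point energy 15.5 kcal/mol: this reaction's correction comes to -1.4 kcal/mol. Over 59 counted reactions of the class: a median of -0.8 kcal/mol, -2.0 kcal/mol to -0.1 kcal/mol for four in five. Among these reactions a correction of -0.8 kcal/mol brought the electronic barrier to the one with zero-point energy, within a margin of 1.2 kcal/mol, in at least four cases in five. Here: 16.9 kcal/mol less 0.8 kcal/mol leaves 16.1 kcal/mol, against 15.5 kcal/mol computed: 0.6 kcal/mol apart, inside the margin.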